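`C[N+:7]([B-:6](F)(F)[CH2:4][C:3](c1cccc(C#N)c1)=[CH2:8])=[CH2:1]>>C[N:7]([B:6](F)F)[CH2:1][CH2:8][C:3](c1cccc(C#N)c1)=[CH2:4]`

`C[N+:7]([B-:6](F)(F)[CH2:4][C:3](C1CC1)=[CH2:8])=[CH2:1]>>C[N:7]([B:6](F)F)[CH2:1][CH2:8][C:3](C1CC1)=[CH2:4]`

Read from left to right, both reactions drawn here are of one class: each is a transfer of the allyl group from boron to the imine carbon within the adduct of an allylborane with an imine, over a ring of six, giving an aminoborane.

What stays the same in both: the reacting skeleton, atom for atom. In the 3-cyanophenyl member and the cyclopropyl member alike, N7 in the reactant carries a methyl group, a double bond to the methylene carbon C1 and a bond to B6. N7 has the formal plus charge, B6 the formal minus. B6 holds two fluorines and the methylene carbon C4. C4 is attached to C3, and C3 has a double bond to the methylene end C8. The chain of reacting atoms runs C1, N7, B6, C4, C3, C8, with C1 and C8 as its two ends.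

Same bond changes for both, as drawn: C8-C1 forms and C4-B6 breaks. C3-C4 rises to a double bond, C8-C3 drops to a single bond, and N7-C1 drops to a single bond.

The one thing changed is the group on C3: a benzene ring with a cyano group meta to the point of attachment in the 3-cyanophenyl member, a three-membered carbon ring in the cyclopropyl member. C3 sits next to C8, which gains a bond, and next to C4, which loses one. The group is bonded directly to C3, and none of its own atoms takes part in the drawn changes.

Each product is an aminoborane with no formal charges: N7 keeps its methyl group and B6, B6 keeps both fluorines, and the chain from N7 runs through C1 and C8 to C3, which still bears the group and ends in the methylene carbon C4.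

A gap is called only where it is larger than 1.0 kcal/mol; each structure is the one optimised in the gas phase, with the solvent model added by a single-point calculation; the barriers are given in electronic energy, all of them at B3LYP-D3(BJ)/def2-SVP; for either member a barrier is the height above the reactant at its lowest located minimum.

In the gas phase the barrier is 4.7 kcal/mol for the 3-cyanophenyl member and 2.9 kcal/mol for the cyclopropyl member; the gap is 1.8 kcal/mol, and the lower barrier is the cyclopropyl member's.

For the 3-cyanophenyl member the barrier in a conductor-like polarizable continuum model of toluene is 5.6 kcal/mol, for the cyclopropyl member it is 3.5 kcal/mol, a gap of 2.1 kcal/mol with the cyclopropyl member as the lower.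

The change from the gas phase to the conductor-like model of toluene moves the 3-cyanophenyl member's barrier by +0.9 kcal/mol and the cyclopropyl member's by +0.6 kcal/mol; with its sign, as the cyclopropyl member's barrier less the 3-cyanophenyl member's, the gap reads -1.8 kcal/mol and then -2.1 kcal/mol: a move of 0.3 kcal/mol.

With 213 pairs of 158 reactions of this class counted, a barrier's move has a median size of 1.1 kcal/mol, a gap's move one of 0.3 kcal/mol, and eight of ten gaps move by no more than 0.6 kcal/mol; taken over the 136 pairs whose gap is called in the gas phase: the same order in the conductor-like model of toluene in 129, the other order in none, too close to call in 7; this pair is one of those counted.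

If a further pair of this class is in question, the gap in the conductor-like model of toluene is estimated as the gap in the gas phase, plus or minus 0.6 kcal/mol in eight cases of ten; a single barrier is another matter: its median move, 1.1 kcal/mol, is at least twice the gap's, 0.3 kcal/mol; the 0.6 kcal/mol comes from the spread of the gaps' moves and says nothing of the error of the continuum model.

This pair's gap moves by 0.3 kcal/mol, within the allowance of 0.6 kcal/mol; and the order stands: the lower barrier is the cyclopropyl member's in the gas phase and in the conductor-like model of toluene.

How often such an estimate holds was counted on some computed cases of the class; for further cases it may hold less often.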